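For the step `CC(=O)[C:9]#[N+:4][O-:1].C[C:8](C(F)(F)F)=[CH2:3]>>CC(=O)[C:9]1=[N:4][O:1][CH2:3][C@:8]1(C)C(F)(F)F`, which bonds change between which atoms, how far does its barrier move between two kinds of calculation on one set of geometries, and what is to be allowed for on a next step of its class?

The acetyl group sits directly on C9, the carbon end of `CC(=O)[C:9]#[N+:4][O-:1]`. C9 is triply bonded to N4, which carries the formal positive charge, and N4 is bonded to O1, which carries the formal negative charge. In the partner `[CH2:3]=[C:8](C)C(F)(F)F`, a double bond joins C8 to C3. C8 bears a methyl group and a trifluoromethyl group, while C3 is a methylene end with two hydrogens and no other substituent.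

The step drawn here, read from left to right, is a 1,3-dipolar cycloaddition of a nitrile oxide to an alkene.

The chain C9, N4, O1 supplies its two ends to the two ends of the alkene. Two bonds form. C9-C8 joins the carbon end of the nitrile oxide to the substituted alkene carbon, and O1-C3 joins the oxygen end to the methylene carbon. C9-N4 is drawn triple in `CC(=O)C#[N+][O-]` and double in the product. C8-C3 drops to a single bond.

The product `CC(=O)[C:9]1=[N:4][O:1][CH2:3][C@:8]1(C)C(F)(F)F` holds a new five-membered ring, with the ring atoms in the sequence C9, N4, O1, C3, C8. In it, C9 bears the acetyl group and N4 and O1 carry no formal charge. C3 is a ring methylene bonded to O1, and C8 is a quaternary carbon that bears the methyl and trifluoromethyl groups and is drawn with one configuration.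

Geometries from B3LYP-D3(BJ)/def2-SVP; on them electronic energies in the gas phase, barriers from the separated molecules. The barrier of this step: 8.4 kcal/mol at B3LYP-D3(BJ)/def2-SVP; 12.6 kcal/mol at B3LYP-D3(BJ)/def2-TZVP; the move, +4.2 kcal/mol. Eight of ten of the 1,453 steps of its class computed alike show a move between +2.1 kcal/mol and +4.0 kcal/mol, with a median of +2.9 kcal/mol: this step lies over the upper end of that span. What to allow for on a next step of this class computed alike: 1.1 kcal/mol around the barrier at B3LYP-D3(BJ)/def2-SVP with the class's median added, as in eight of ten or more of these steps. On this step itself 8.4 kcal/mol with the median added gives 11.3 kcal/mol, 1.3 kcal/mol from the 12.6 kcal/mol at B3LYP-D3(BJ)/def2-TZVP: outside that allowance.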